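The groups beside the moving part come first. In `CCCC[C@@H]1CN(S(=O)(=O)c2ccccc2)CCC12CCN(C1(C)C[CH2:4][N:1]([C:3](=[O:2])[c:6]3c(C)ncnc3C)[CH2:5]C1)CC2`, molecule A, the amide nitrogen N1 belongs to a piperidine ring and carries the ring methylene carbons C4 and C5, while the carbonyl carbon C3 is bonded through C6 to a pyrimidine ring with a methyl group on each ring carbon flanking C6. In `C[C:11]1(C)C(=O)N(c2cc(-c3cc(Cl)c4c(N)ncnn34)ccc2C(F)(F)F)C[CH2:8][N:12]1[C:7]([CH3:9])=[O:10]`, molecule B, the amide nitrogen N12 belongs to a piperazinone ring and carries the methylene carbon C8 and the quaternary carbon C11, which bears a pair of methyl groups and the ring carbonyl, while the carbonyl carbon C7 bears the methyl group C9. The drawings are alike in this: a ring holds the nitrogen, and the acyl group lies outside that ring. They differ in two places: the carbons flanking the nitrogen are of one kind in molecule A and of unlike kinds in molecule B, and the acyl group is aromatic in the first and an acetyl in the second.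

Each shows a rotation about the carbon-nitrogen bond of a tertiary amide. The atoms to follow are the carbonyl oxygen and the ring carbon lying on its side of the nitrogen. OrbMol v2, a neural network potential, gave the numbers.

Molecule A comes first, starting from its two ends. The side of O2 of molecule A is held by C4 at the outset and by C5 at the finish. The drawing makes C4 and C5 of molecule A equivalent in connectivity, though the remote stereocentre leaves them diastereotopic: the two ends are diastereomeric rotamers. Barriers start at the start and are given as gas-phase electronic energy. Start and end of molecule A differ by 0.1 kcal/mol and count as level. Between those ends lies a barrier of 20.9 kcal/mol for molecule A. Each barrier comes from one starting conformer only. What does the rotating bond do on the way? C3-N1 of molecule A moves from 1.35 Å through 1.44 Å at the top to 1.35 Å, and C3-O2 of molecule A moves from 1.22 Å through 1.21 Å at the top to 1.22 Å. What does the geometry look like at the summit? The dihedral angle O2-C3-N1-C4 of molecule A reads 77° at the top, against about 0° at the outset and about 180° at the finish. At the top the torsion angle O2-C3-N1-C5 of molecule A comes to -46°; it is about -175° at the outset and about 0° at the finish. At the top both groups on N1 of molecule A lean toward O2, one on each face of the carbonyl plane. The angle sum at N1 of molecule A reads about 330° at the top, against 360° at the outset and 360° at the finish. C3-C6 of molecule A is 1.50 Å at all three points. The group joined through C3-C6 of molecule A turns as well.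

Molecule B runs through the same sequence, with unlike carbons on its nitrogen. The side of O10 of molecule B is held by C11 at the outset and by C8 at the finish. The second minimum of molecule B sits 1.7 kcal/mol above the first. Along this path the calculation gives a 13.1 kcal/mol barrier for molecule B and 11.4 kcal/mol for the reverse step of molecule B. C7-N12 of molecule B goes from 1.37 Å at the outset to 1.44 Å at the top and to 1.38 Å at the finish, and C7-O10 of molecule B goes from 1.22 Å at the outset to 1.20 Å at the top and to 1.22 Å at the finish. The torsion O10-C7-N12-C8 of molecule B reads 68° at the top, against about 165° at the outset and about -10° at the finish. The torsion angle O10-C7-N12-C11 of molecule B moves from about 5° through -62° at the top to about -175°. At the top C11 and C8 of molecule B straddle the carbonyl plane and lean toward O10. The sum of the three bond angles at N12 of molecule B is 358° at the outset, about 340° at the top and 359° at the finish. At the outset C7-C9 of molecule B is 1.52 Å, at the top 1.50 Å, at the finish 1.51 Å. In each molecule one way over the top was computed, and more may exist.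

Which of the two amides has the higher barrier? Molecule A has the higher barrier, 7.8 kcal/mol above that of molecule B. Away from the amide, the substituted carbon of the piperidine in molecule A carries a methyl group and the nitrogen of a second piperidine, spiro-joined to a third ring that bears a butyl group and a phenylsulfonyl group, whereas the lactam nitrogen of molecule B carries a phenyl ring with a trifluoromethyl group and a fused heteroaromatic unit bearing chlorine and an amino group. More than the nearest groups differs from molecule to molecule. One last line concerns the reference level. The potential stands in for ωB97M-V/def2-TZVPD.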